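In the reaction `CC(C)C[C@@H:8]1[CH:2]=[C:5](C(F)(F)F)[O:7]1>>CC(C)C/[CH:8]=[CH:2]/[C:5](C(F)(F)F)=[O:7]`, a trifluoromethyl group sits on C5 and an isobutyl group on C8. As drawn, from left to right, this step is a four-electron ring opening of a 2H-oxete. The reactant is a four-membered ring of O7, C8, C2 and C5, closed by O7, which is bonded to both C5 and C8. C8 is the saturated ring carbon: besides O7 and C2 it carries one hydrogen and the isobutyl group, and as drawn it is a stereocentre. C2 carries one hydrogen and shares the ring double bond with C5, which has no hydrogen. The product is an open-chain enone and a trifluoromethyl ketone, in which the carbonyl carbon C5 is bonded to the alkene carbon C2. Its alkene is drawn trans, between C5 and the isobutyl group. The O7-C8 bond breaks. O7-C5 rises to a double bond, and C2-C8 rises to a double bond. C5-C2 drops to a single bond. The product holds no bond between a new pair of atoms, and C8 is no stereocentre there. Both levels are run on one set of geometries, from B3LYP-D3(BJ)/def2-SVP; the energies are electronic, in the gas phase; each reaction energy is taken between the reactant and the product, each at its lowest located minimum. At B3LYP-D3(BJ)/def2-SVP this step's reaction energy is -28.1 kcal/mol; at B3LYP-D3(BJ)/def2-TZVP it is -29.6 kcal/mol: the reaction energy shifts by -1.5 kcal/mol. Over 319 counted steps of this class, the shift has a median of -0.9 kcal/mol, eight of ten from -1.8 kcal/mol to -0.1 kcal/mol; this step, one of those counted, lies inside that span. With a further step of this class in hand, take 0.9 kcal/mol off the value at B3LYP-D3(BJ)/def2-SVP, and the result estimates its reaction energy at B3LYP-D3(BJ)/def2-TZVP, allowing 0.9 kcal/mol, as far as that span reaches from the median; that margin is on the change of level alone. For this step the rule yields -28.1 kcal/mol less 0.9 kcal/mol, that is -29.0 kcal/mol; the calculation at B3LYP-D3(BJ)/def2-TZVP has -29.6 kcal/mol; 0.6 kcal/mol apart, inside the margin.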